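What sits on and next to the reacting atoms as drawn? The reaction is `C1CC1/[CH:1]=[CH:4]/[CH:3]=[CH2:6].O=C[CH:8]=[CH2:2]>>O=C[C@@H:8]1[C@@H:1](C2CC2)[CH:4]=[CH:3][CH2:6][CH2:2]1`. C1 carries a cyclopropyl group, C8 carries an aldehyde group, and C6 and C2 are methylene ends. As drawn, from left to right, this step is a Diels-Alder reaction.

What are the two molecules? The first is an open chain of four carbons, C1, C4, C3 and C6, with the double bonds C4-C1 and C6-C3 joined through the single bond C3-C4. C4 and C3 each bear one hydrogen and no group. The cyclopropyl group stands at one terminus of this chain, on C1, and the methylene end C6 is the other terminus. The second molecule is a chain of three carbons: the double bond C2-C8, with the aldehyde carbon attached to C8.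

Which bonds form? Two: C6-C2 joins the two methylene ends, and C1-C8 joins the carbon with the cyclopropyl group to the carbon with the aldehyde group.

Which bonds change their order? C4-C1 drops to a single bond, C6-C3 drops to a single bond, and C2-C8 drops to a single bond. C3-C4 rises to a double bond. The three-membered ring and the aldehyde group stand outside this list of changes.

What shape do the reacting atoms take at the saddle point? They form a ring of six atoms there, and the shape is exo, with the aldehyde's carbonyl group s-cis to the double bond C2-C8.

What is new in the product? The product `O=C[C@H:8]1[CH2:2][CH2:6][CH:3]=[CH:4][C@@H:1]1C1CC1` holds a new six-membered carbon ring. C1 and C8 are neighbouring ring atoms, and each bears one hydrogen along with its group.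

Barriers from the separated molecules, in electronic energy, in the gas phase, on geometries optimised at B3LYP-D3(BJ)/def2-SVP. From B3LYP-D3(BJ)/def2-SVP to B3LYP-D3(BJ)/def2-TZVP this step's barrier goes from 9.1 kcal/mol to 12.8 kcal/mol: by +3.7 kcal/mol. Eight of ten of the 3,831 steps of its class computed alike show a move between +3.3 kcal/mol and +5.1 kcal/mol, with a median of +4.1 kcal/mol: this step lies inside that span. Add the class's median to a barrier at B3LYP-D3(BJ)/def2-SVP: in eight of ten or more of these steps the sum lay within 1.0 kcal/mol of the barrier at B3LYP-D3(BJ)/def2-TZVP; on a next step of the class allow for as much. For this step the sum is 13.2 kcal/mol and the barrier at B3LYP-D3(BJ)/def2-TZVP 12.8 kcal/mol: 0.4 kcal/mol apart, within the allowance.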